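`O=[C:8]1[CH2:4][C:6](c2cccc(Cl)c2)=[C:1](Cl)[CH2:5][O:2]1`

The single change between the two reactions sits on C6 of the ring: the 3-chlorophenyl member, `O=[C:8]1[CH2:4][C:6](c2cccc(Cl)c2)=[C:1](Cl)[CH2:5][O:2]1`, carries a 3-chlorophenyl group there, and the 2-pyridyl member, `O=[C:8]1[CH2:4][C:6](c2ccccn2)=[C:1](Cl)[CH2:5][O:2]1`, carries a 2-pyridyl group. Everything else in the two molecules is identical. Each contains a six-membered ring with one oxygen atom in it, and each gives up carbon dioxide and leaves an open-chain diene. In that step C4-C8 and C5-O2 break, while C4-C6, C1-C5 and O2-C8 rise to double bonds and C6-C1 drops to a single bond. C6 keeps its three neighbours. It stands next to C4, which loses its bond to C8, and two bonds away from C5, which loses its bond to O2. What does the exchange of the group do to the barrier? What happens at the bond beside C6, and what at the bond on the far side of the ring? Where does the step end?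

Unless something else is named, an energy here is an electronic energy at ωB97M-V/def2-TZVP on geometries from B3LYP-D3(BJ)/def2-SVP in the gas phase, and a barrier is counted from the reactant at its lowest located minimum. In the calculation, from the 3-chlorophenyl member to the 2-pyridyl member the barrier in electronic energy above the reactant at its lowest located minimum at ωB97M-V/def2-TZVP//B3LYP-D3(BJ)/def2-SVP in the gas phase goes up by 2.2 kcal/mol, from 45.5 kcal/mol to 47.7 kcal/mol.

The transition state of each member comes next. By bond order is meant the Wiberg bond order in the IAO basis, by charge the IAO charge, at B3LYP-D3(BJ)/def2-SVP. C4-C8 is the breaking bond beside the varied group, and C5-O2 the one on the other side of the ring. How far has each of them come, and how do the charges on the reacting atoms C4, C5, O2 and C8 compare between the members? The two members are about the same in the share of its change in bond order that C4-C8 has made, the share of its change in bond order that C5-O2 has made, the charge on C4, the charge on C5, the charge on O2 and the charge on C8, all at the transition state. Within each member, which of the two bonds is further along? C5-O2 is further along than C4-C8 at the transition state of the 3-chlorophenyl member, and at the transition state of the 2-pyridyl member, C4-C8 is less advanced than C5-O2. And where on the path does the saddle point lie? In the computed paths, the transition state is central in both members.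

The products are carbon dioxide and the diene that still bears the varied group on C6. The reaction energy in electronic energy between the separate, relaxed molecules of the two sides at ωB97M-V/def2-TZVP//B3LYP-D3(BJ)/def2-SVP in the gas phase for the 3-chlorophenyl member, 1.2 kcal/mol, is lower than that for the 2-pyridyl member, 2.6 kcal/mol. How far does the effect on the barrier hang on the method? The barrier in electronic energy above the reactant at its lowest located minimum at B3LYP-D3(BJ)/def2-SVP in the gas phase for the 3-chlorophenyl member, 39.4 kcal/mol, is lower than that for the 2-pyridyl member, 42.9 kcal/mol.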